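At the reactant end of the path, before any bond has started to change, there is a single molecule, `O=[C:5]1[CH2:7][CH:3]=[C:8](c2ccc(Cl)cc2)[CH2:1][O:9]1`. The step as drawn runs `O=[C:5]1[CH2:7][CH:3]=[C:8](c2ccc(Cl)cc2)[CH2:1][O:9]1>>O=[C:5]=[O:9].Clc1ccc([C:8]([CH:3]=[CH2:7])=[CH2:1])cc1`.

As drawn, from left to right, this step is a retro-hetero-Diels-Alder loss of carbon dioxide from a 3,6-dihydro-2-pyranone to a diene.

What does the reactant look like? Its ring has six members: going round, they are C5, C7, C3, C8, C1 and O9, and O9 closes back onto C5. C5 is a carbonyl carbon. It carries one oxygen outside the ring and shares O9 with C1, and these atoms make up a cyclic ester group. The ring holds one carbon-carbon double bond, between C3 and C8.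

Which bonds break? Two do, C7-C5 and C1-O9. Both are ring bonds, and they stand on either side of O9-C5. With both gone, the ring is open and two fragments remain: C5 with its two oxygens, and the chain of four carbons C7, C3, C8 and C1. No new bond joins atoms that were apart in the reactant.

What becomes of the smaller fragment? It leaves as `O=[C:5]=[O:9]`. O9-C5 rises to a double bond, so C5 ends with a double bond to each of its two oxygens.

What becomes of the chain? It stays in one piece as the diene `Clc1ccc([C:8]([CH:3]=[CH2:7])=[CH2:1])cc1`. C7-C3 rises to a double bond, and C8-C1 rises to a double bond. C3-C8 drops to a single bond. The double bond of the ring has thus given way to two double bonds at the ends of the chain, linked through C3-C8.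

What do the reacting atoms bear? C8 carries the one substituent of the molecule, a para-chlorophenyl group, and keeps it in the diene. C3, its neighbour in the double bond, carries one hydrogen. C7 and C1 are methylene carbons with two hydrogens each. C7 stands between C3 and the carbonyl carbon C5, and C1 stands between C8 and the ring oxygen O9. In the diene both are methylene ends. C5 and O9 carry no hydrogen.

Counted from the minimum at the reactant end of the path, the energies are electronic, at B3LYP-D3(BJ)/def2-SVP in the gas phase; how far a bond has come is measured by the share made of its change in Wiberg bond order from end to end of the path. The step has a barrier of 41.2 kcal/mol and a reaction energy of +0.3 kcal/mol. At the saddle point C7-C5 measures 1.80 Å (bond order 0.58) and C1-O9 measures 2.15 Å (bond order 0.30).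

54%: so far, on the mean, the two breaking bonds have come at the saddle point; over 409 steps of the class, computed alike, the median is 53%, and the middle eight tenths run from 50% to 56%: this step lies inside that span. These steps split at their median reaction energy, -0.4 kcal/mol: the half with the lower reaction energies has its saddle points at a median of 53%, the other half at 54%: within a point of each other: in this class the two halves do not part; this step is of the half with the higher reaction energies. Taken class by class, 87 classes computed alike: the classes' saddle points lie at a median of 27% in the third with the most downhill median reaction energies (-107.9 kcal/mol to -31.5 kcal/mol), 39% in the middle third, 51% in the third at the uphill end (-9.5 kcal/mol to +39.7 kcal/mol); this step's class, at -0.4 kcal/mol, belongs to the last third; for related steps textbooks know this direction, the more downhill the earlier the saddle point, as the Hammond postulate.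

In 0 of every 100 steps of this step's class the bond that stands in C7-C5's place is further along at the saddle point than the one in C1-O9's, in 100 the other way round; in 0 the two are level or no call can be made; in this step C1-O9 is the further along. Within 3 points of the median of this step's class: there lie eight of ten or more of its steps, and so much a next step of the class has to allow for.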